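Take a look at this reaction with me, and read the labels slowly: `[C@@H]1(CC=CC(O1)=O)[C@@H](O)[C@H]1CC[C@H](O1)[C@H](C)OC(/[CH:4]=[CH:5]/c1ccc(c(O)c1)O)=O.[cH:1]1o[cH:3][cH:7][cH:6]1>>c1cc([C@H:5]2[C@H:3]3O[C@@H:1]([C@@H:4]2C(=O)O[C@H]([C@@H]2CC[C@@H](O2)[C@H](O)[C@@H]2OC(=O)C=CC2)C)[CH:6]=[CH:7]3)cc(O)c1O`.

What was the forecaster's first thought on seeing these structures? The forecaster thought the step should be costly because the furan would give up the stabilisation of its ring. The forecaster was given the drawings, the changing bonds, the method and the questions, and no number.

Now read the drawing yourself. On the left you have the substrate, whose alkene C4-C5 carries the ester group on C4 and the dihydroxyphenyl ring on C5. Beside it you have the furan, with C1 and C3 as the two carbons bonded to its oxygen. On the right, C5-C3 and C4-C1 form, and the furan oxygen bridges C1 and C3. C4-C5, C3-C7 and C6-C1 drop to single bonds, and C7-C6 turns into a double bond.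

How reactive should that alkene be? The forecaster judged it to be only moderately activated. It reasoned that the ester group would withdraw electrons while the dihydroxyphenyl ring would donate them into the double bond.

What about the height of the barrier? The forecaster expected the two partners to be bound to each other before reaction. It reasoned that this attraction would be largely lost at the saddle point. It concluded that this loss should add to the barrier.

And the shape of the saddle point? The forecaster argued that the ester group should polarise the alkene. It pictured C5 as the electrophilic end that would accept electron density from the furan. It concluded that C5-C3 should be the shorter of the two new bonds at the transition state. The forecaster expected the aryl group on C5 to oppose this, and it judged that the difference should stay moderate.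

Now turn to the calculation.

This is a Diels-Alder reaction.

Behind both geometries and energies stands OrbMol v2, a neural network potential. The potential approximates ωB97M-V with def2-TZVPD. A small network trained on similar steps at the potential's target DFT level corrected both geometries and energies. For what follows, the zero is the partners' complex, with gas-phase electronic energy.

How high is the barrier, then? The calculation arrives at a 23.7 kcal/mol barrier. The blind guess of 28.0 kcal/mol for the barrier lies 4.3 kcal/mol over the calculated value. For the step as a whole, you get an energy of reaction of -7.5 kcal/mol, between the path's two minima. Just one starting arrangement and conformer of the partners was followed.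

Next come the bonds. GFN2-xTB yielded charges and Wiberg bond orders. How far have they changed at the transition state? For the new bonds you find a bond order of 0.40 for C5-C3 in the transition state and a bond order of 0.34 for C4-C1. The alkene bond shows a bond order of 1.37 for C4-C5. Within the furan ring you read a bond order of 1.29 for C3-C7, a bond order of 1.57 for C7-C6 and a bond order of 1.30 for C6-C1.

What do the distances say? As a reference, the product has C5-C3 measuring 1.56 Å in the path's last minimum and C4-C1 at 1.56 Å at the product end. At the saddle point you find C5-C3 measuring 2.06 Å in the transition state. The guess of 2.10 Å for C5-C3 is 0.04 Å longer than the calculated value. The other new bond stands at C4-C1 at 2.13 Å in the transition structure. The guess of 2.29 Å for C4-C1 is 0.16 Å longer than the calculated value. The carbonyl group on the alkene lies under the diene (endo), and the other approach is not told here.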